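Look at `O=[C:5]1[CH2:6][C@:3](c2ccccc2)(C2CCC2)[O:1]1`: C3 carries a phenyl ring and a cyclobutyl ring, and it has no hydrogen of its own. Next to C3 stand the methylene carbon C6 and the ring oxygen O1. The whole reaction as drawn is `O=[C:5]1[CH2:6][C@:3](c2ccccc2)(C2CCC2)[O:1]1>>O=[C:5]=[O:1].c1ccc([C:3](C2CCC2)=[CH2:6])cc1`. As drawn, from left to right, this step is a loss of carbon dioxide from a beta-lactone ([2+2] cycloreversion to an alkene).

The starting molecule contains a four-membered ring made of three carbons and one oxygen. C5 is its carbonyl carbon, with a doubly bonded oxygen outside the ring and with O1 and C6 as its ring neighbours. C3 is drawn as a stereocentre with one defined configuration.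

The product side holds two separate molecules. One is carbon dioxide, `O=[C:5]=[O:1]`, built from C5, O1 and the carbonyl oxygen of the starting ring. The other is the alkene `c1ccc([C:3](C2CCC2)=[CH2:6])cc1`, a pure hydrocarbon.

Two bonds break, C6-C5 and C3-O1, and the four-membered ring opens into these two pieces. No new pair of atoms is joined, because C6 and C3 were already neighbours, as were O1 and C5. C6-C3 rises to a double bond. O1-C5 rises to a double bond as well, which leaves C5 with two doubly bonded oxygens. In the alkene, C3 has three neighbours, so the stereocentre is gone; the phenyl and cyclobutyl rings share that alkene carbon, and C6 is the methylene end of the double bond.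

Both levels are run on one set of geometries, from B3LYP-D3(BJ)/def2-SVP; the energies are electronic, in the gas phase; each reaction energy is taken between the separate, relaxed molecules of the two sides. At B3LYP/def2-SVP this step's reaction energy is -11.0 kcal/mol; at B3LYP-D3(BJ)/def2-SVP it is -6.5 kcal/mol; that is a shift of +4.5 kcal/mol. In this class, with 172 steps counted, the shift has a median of +4.2 kcal/mol, eight of ten from +3.4 kcal/mol to +4.8 kcal/mol; this step is among those counted and lies inside that span. For a further step in this class, add 4.2 kcal/mol to its reaction energy at B3LYP/def2-SVP to estimate the one at B3LYP-D3(BJ)/def2-SVP, usually to within 0.8 kcal/mol, that span's farthest reach from its median; it is the shift's spread that the margin measures: how near either level comes to the true value is another matter. Worked on this step, -11.0 kcal/mol plus 4.2 kcal/mol makes -6.8 kcal/mol, where B3LYP-D3(BJ)/def2-SVP gives -6.5 kcal/mol, a gap of 0.3 kcal/mol, inside the margin.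

How often such an estimate holds was counted on some computed cases of the class; for further cases it may hold less often.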